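A phenyl ring carrying one fluorine sits on one reacting carbon, and a methyl group and a formyl group share another: `Fc1ccccc1[C:3]#[N+:2][S-:4].C[C:1](C=O)=[CH2:8]>>C[C@@:1]1(C=O)[C:3](c2ccccc2F)=[N:2][S:4][CH2:8]1`. The step drawn here, read from left to right, is a 1,3-dipolar cycloaddition of a nitrile sulfide to an alkene.

In the nitrile sulfide the reacting atoms form an unbranched chain of three: C3, N2 and S4. C3 is joined to N2 by a triple bond and bears the phenyl ring, whose fluorine stands on the ring carbon next to the point of attachment. N2 carries a formal positive charge. S4, at the end of the chain, carries a formal negative charge and has no other substituent.

The two alkene carbons differ as drawn. C1 bears no hydrogen: besides its double bond to C8, it holds the methyl group and the formyl group. C8 is a methylene end with two hydrogens and no other substituent. The carbon-oxygen double bond of the formyl group stays as it is in the product.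

Two bonds form in this step, and each links an end of the chain to an alkene carbon. C3-C1 forms between the nitrile carbon and the substituted alkene carbon, and S4-C8 forms between the sulfur and the methylene end. C3-N2 drops to a double bond, and C1-C8 drops to a single bond.

The product is an uncharged five-membered ring of C1, C3, N2, S4 and C8. C1 now bears four carbon substituents and is drawn with one defined configuration, while C3 keeps the fluorinated phenyl ring and gains C1 as a neighbour. S4 now links N2 to C8.

Barriers from the complex of the two partners, in electronic energy, in the gas phase, on geometries optimised at B3LYP-D3(BJ)/def2-SVP. From the separated molecules this step's barrier at B3LYP-D3(BJ)/def2-SVP reads 1.8 kcal/mol; they first bind to a complex 9.7 kcal/mol below them, and from that complex the barriers here are counted. The depth of the complex is no sharp number here: in a double-zeta basis close partners borrow each other's basis functions, and that lowers both the complex and the transition state by a few kcal/mol against the separated molecules. Between B3LYP-D3(BJ)/def2-SVP and ωB97M-V/def2-TZVP this step's barrier moves by +1.7 kcal/mol: from 11.5 kcal/mol to 13.2 kcal/mol. The class's own record, 667 steps computed alike: a median move of +2.8 kcal/mol, eight of ten from +1.7 kcal/mol to +4.0 kcal/mol: this step lies at the lower edge of that span. In eight of ten or more of these steps the class's median, added to the barrier at B3LYP-D3(BJ)/def2-SVP, gave the barrier at ωB97M-V/def2-TZVP to within 1.2 kcal/mol: on a next step of the class computed alike allow for that much. On this step itself 11.5 kcal/mol with the median added gives 14.3 kcal/mol, 1.1 kcal/mol from the 13.2 kcal/mol at ωB97M-V/def2-TZVP: within that allowance; with nothing added the two barriers lie 1.7 kcal/mol apart; this step is itself among the 667 steps counted.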